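In `C1CC1[N+:3](=[CH2:4])[O-:6].CN(C)/[CH:1]=[CH:2]/C#N>>CN(C)[C@@H:1]1[CH2:4][N:3](C2CC2)[O:6][C@H:2]1C#N`, the nitrogen N3 carries a cyclopropyl ring and the oxygen O6, and its double bond runs to C4, a methylene carbon with no further substituent. The alkene of the other reactant joins C1, which bears a dimethylamino group, to C2, which bears a cyano group. The step drawn here, read from left to right, is a 1,3-dipolar cycloaddition of a nitrone to an alkene. Two bonds form, C4-C1 and O6-C2, and a five-membered ring closes through N3. C4-N3 drops to a single bond, and C1-C2 drops to a single bond. The transition state treated here is the exo one, with the cyano group as the reference group.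

What would these structures lead one to expect? The forecaster reasoned that the unsubstituted carbon C4 and the push-pull alkene would give a lower barrier than a plain alkene. Lost conjugation between the amino and cyano groups should cost something, and a supposed polar matching of the partners should offset part of that cost, but the forecaster was mistaken to see a match, since this orientation joins nucleophilic O6 to nucleophilic C2 and electrophilic C4 to electrophilic C1. Two pi bonds should become two sigma bonds in the new ring, and that exchange should make the step strongly exothermic. The lost conjugation should reduce this release somewhat.

The height of the barrier needs a stated convention. The level is ωB97M-V/def2-TZVP//B3LYP-D3(BJ)/def2-SVP in the gas phase, the energies are given in electronic energy and a barrier is counted from the separated molecules, unless something else is named. The calculation gives a barrier of 23.1 kcal/mol in electronic energy above the separated molecules at ωB97M-V/def2-TZVP//B3LYP-D3(BJ)/def2-SVP in the gas phase. The blind forecast of 14.0 kcal/mol for the barrier in electronic energy above the separated molecules at ωB97M-V/def2-TZVP//B3LYP-D3(BJ)/def2-SVP in the gas phase was 9.1 kcal/mol too low.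

That figure depends on where the count begins. A second starting point lies on the path itself, where the two molecules have already come together. From there the saddle point has a barrier of 31.7 kcal/mol in electronic energy above the complex of the two partners at ωB97M-V/def2-TZVP//B3LYP-D3(BJ)/def2-SVP in the gas phase. The two zeros can also be compared on the level of the geometries. There, counted from the complex of the two partners the barrier in electronic energy at B3LYP-D3(BJ)/def2-SVP in the gas phase is 10.8 kcal/mol higher than counted from the separated molecules. Keep basis-set superposition in mind: with a double-zeta basis, partners that sit close use each other's basis functions, so the complex and the saddle point both come out a few kcal/mol too low relative to the separated molecules.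

The level of theory is the next thing to vary. Keeping the structures of the saddle point and of the minima on both sides as B3LYP-D3(BJ)/def2-SVP gave them, the barrier in electronic energy above the separated molecules in the gas phase is 17.9 kcal/mol at B3LYP-D3(BJ)/def2-SVP, 23.1 kcal/mol at B3LYP-D3(BJ)/def2-TZVP, 24.9 kcal/mol at M06-2X/def2-TZVP, 20.3 kcal/mol at PBE0-D3(BJ)/def2-TZVP and 23.1 kcal/mol at ωB97M-V/def2-TZVP. Each result can also be stated as a shift from the level of the geometries. In that form, going from B3LYP-D3(BJ)/def2-SVP to B3LYP-D3(BJ)/def2-TZVP//B3LYP-D3(BJ)/def2-SVP, in electronic energy in the gas phase, raises the barrier, counted from the separated molecules, by 5.2 kcal/mol. By the same measure, going from B3LYP-D3(BJ)/def2-SVP to M06-2X/def2-TZVP//B3LYP-D3(BJ)/def2-SVP, in electronic energy in the gas phase, raises the barrier, counted from the separated molecules, by 7.0 kcal/mol. In the same way, going from B3LYP-D3(BJ)/def2-SVP to PBE0-D3(BJ)/def2-TZVP//B3LYP-D3(BJ)/def2-SVP, in electronic energy in the gas phase, raises the barrier, counted from the separated molecules, by 2.4 kcal/mol.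

Solvent enters last, through four continuum treatments. In the first pair, the barrier, counted from the separated molecules, rises by 3.6 kcal/mol on the way from the gas phase into a conductor-like polarizable continuum model of acetonitrile, at B3LYP-D3(BJ)/def2-SVP, in electronic energy, and the barrier, counted from the separated molecules, rises by 3.0 kcal/mol on the way from the gas phase into the SMD (solvation model based on density) continuum model of acetonitrile, at B3LYP-D3(BJ)/def2-SVP, in electronic energy. In the second pair, the barrier, counted from the separated molecules, rises by 2.0 kcal/mol on the way from the gas phase into a conductor-like polarizable continuum model of toluene, at B3LYP-D3(BJ)/def2-SVP, in electronic energy, and the barrier, counted from the separated molecules, rises by 2.4 kcal/mol on the way from the gas phase into the SMD (solvation model based on density) continuum model of toluene, at B3LYP-D3(BJ)/def2-SVP, in electronic energy.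

The step ends in `CN(C)[C@@H]1CN(C2CC2)O[C@H]1C#N`. The overall balance is a reaction energy that comes to -21.4 kcal/mol in electronic energy between the separate, relaxed molecules of the two sides at ωB97M-V/def2-TZVP//B3LYP-D3(BJ)/def2-SVP in the gas phase. The blind forecast of -26.0 kcal/mol for the reaction energy in electronic energy between the separate, relaxed molecules of the two sides at ωB97M-V/def2-TZVP//B3LYP-D3(BJ)/def2-SVP in the gas phase was 4.6 kcal/mol too low. Next comes a reaction energy that comes to 3.5 kcal/mol in electronic energy between the minima at the two ends of the path at B3LYP-D3(BJ)/def2-SVP in the gas phase. Last stands a reaction energy that comes to -5.9 kcal/mol in electronic energy between the minima at the two ends of the path at ωB97M-V/def2-TZVP//B3LYP-D3(BJ)/def2-SVP in the gas phase.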